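The bonds to be made and broken in `O[C:4]#[C:3]C[CH3:5]>>[H]/[O+]=[C-:4]/[CH:3]1C[CH2:5]1` can be named by their labels: C3-H5 and C5-C3 form, and C5-H5 breaks. The drawn triple bond C4-C3 drops to a single bond, and the bond from C4 to the oxygen rises from single to double. Hydrogen H5 thus leaves the terminal carbon C5 for C3, and C5 itself becomes bonded to C3. C3, C5 and the carbon that links them make up a three-membered ring in the product as drawn, where the oxygen carries a formal positive charge and C4 a formal negative charge. At the saddle point, three of the four named atoms form a ring, and a bond that changes lies outside it.

The saddle point and the minima on both sides were optimised at B3LYP-D3(BJ)/def2-SVP; each other level named here is a single point on those geometries. How high is the barrier to this step, and how far does that number differ from level to level? The discussion concerns this one saddle point and its two minima, and nothing beyond them.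

What follows is electronic energy at B3LYP-D3(BJ)/def2-SVP in the gas phase wherever nothing else is named, with each barrier counted from the minimum at the reactant end of the path. The calculation assigns the step a barrier in electronic energy above the minimum at the reactant end of the path at B3LYP-D3(BJ)/def2-SVP in the gas phase that comes to 75.7 kcal/mol. The first single point yields a barrier in electronic energy above the minimum at the reactant end of the path at B3LYP/def2-SVP//B3LYP-D3(BJ)/def2-SVP in the gas phase that comes to 76.1 kcal/mol. The second single point gives the step a barrier in electronic energy above the minimum at the reactant end of the path at ωB97M-V/def2-TZVP//B3LYP-D3(BJ)/def2-SVP in the gas phase that comes to 74.2 kcal/mol.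

What separates the two ends of the path? The optimised minima show a reaction energy in electronic energy between the minima at the two ends of the path at B3LYP-D3(BJ)/def2-SVP in the gas phase that comes to 23.1 kcal/mol. The first single point yields a reaction energy in electronic energy between the minima at the two ends of the path at B3LYP/def2-SVP//B3LYP-D3(BJ)/def2-SVP in the gas phase that comes to 23.5 kcal/mol. The second assigns the step a reaction energy in electronic energy between the minima at the two ends of the path at ωB97M-V/def2-TZVP//B3LYP-D3(BJ)/def2-SVP in the gas phase that comes to 18.9 kcal/mol.

Now the shifts in the barrier, taken in the same order of levels. Set against B3LYP-D3(BJ)/def2-SVP, B3LYP/def2-SVP//B3LYP-D3(BJ)/def2-SVP moves the barrier, counted from the minimum at the reactant end of the path, by 0.4 kcal/mol, which counts as about the same, both in electronic energy in the gas phase. For the remaining single point, set against B3LYP-D3(BJ)/def2-SVP, ωB97M-V/def2-TZVP//B3LYP-D3(BJ)/def2-SVP lowers the barrier, counted from the minimum at the reactant end of the path, by 1.6 kcal/mol, both in electronic energy in the gas phase.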